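`C[Se:9]c1ccccn1.CC(C)[C:4](=[O:5])[O:3][OH:8]`

Start at the reactant end of the path, with the two partners as drawn. One is a selenide: Se9 carries a methyl group and a six-membered pyridine ring, joined at the ring carbon next to nitrogen. The other is a peracid: C4 carries an isopropyl group, the doubly bonded oxygen O5 and the oxygen O3, and O3 is joined to O8, which carries the hydrogen H8. The whole step as drawn is `C[Se:9]c1ccccn1.CC(C)[C:4](=[O:5])[O:3][OH:8]>>C[Se@@:9](c1ccccn1)=[O:8].CC(C)[C:4]([OH:5])=[O:3]`. The step drawn here, read from left to right, is an oxidation of a selenide to the selenoxide by a peracid.

Compare the two sides atom by atom. Se9-O8 forms and O8-O3 breaks, so O8 leaves the peracid and ends up on selenium. O8-H8 breaks as well and H8-O5 forms, so the hydrogen passes to the other oxygen on C4. The change shows at C4 too: C4-O5 drops to a single bond and O3-C4 rises to a double bond, which gives the carboxylic acid on the right. The methyl group, the pyridine ring and the isopropyl group stay in place on both sides. So two bonds form and two break. What stays open is how these changes are spaced along the path and what they cost.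

To put numbers on that, here the level is B3LYP-D3(BJ)/def2-SVP in the gas phase, energies are told in electronic energy and a barrier is measured from the complex of the two partners, save where something else is named. By bond order is meant the Wiberg bond order in the IAO basis. Watch Se9-O8 and O8-O3 here, and also the two bonds at H8. 25% of the way along the stretch of the path in which the bonds change, the electronic energy at B3LYP-D3(BJ)/def2-SVP in the gas phase lies 12.4 kcal/mol above the complex of the two partners; Se9-O8 measures 2.36 Å (bond order 0.34), H8-O5 measures 1.76 Å (0.10), O8-H8 measures 0.99 Å (0.76), O8-O3 measures 1.73 Å (0.61).

Where does the transition state lie? The transition state is reached at 29% of the stretch of the path in which the bonds change. How far have the bond changes come there? Judged by how far the bond changes have come at the transition state, 22% on average (under 40% early, over 60% late), the transition state is early; the per cent of the stretch says where it lies on the way, which is another measure. The climb comes out as a barrier of 12.6 kcal/mol above the complex of the two partners, in electronic energy at B3LYP-D3(BJ)/def2-SVP in the gas phase. Beside it stands a barrier of 21.1 kcal/mol above the complex of the two partners, in electronic energy at ωB97M-V/def2-TZVP//B3LYP-D3(BJ)/def2-SVP in the gas phase.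

Do the bonds change together or one after the other? Along the path O8-O3 changes before O8-H8, and along the path H8-O5 and O8-H8 change together. At what point does each bond reach its midway mark? O8-O3 is half changed at 36% of the stretch of the path in which the bonds change, and Se9-O8 is half changed at 45% of that stretch. For the hydrogen, H8-O5 is half changed at 91% of that stretch, and O8-H8 is half changed at 92% of that stretch.

Now go on to H8-O5 and O8-H8, the two bonds at the moving hydrogen, and keep an eye on Se9-O8. 100% of the way along the stretch of the path in which the bonds change, the electronic energy at B3LYP-D3(BJ)/def2-SVP in the gas phase lies 11.5 kcal/mol below the complex of the two partners; Se9-O8 measures 1.74 Å (bond order 1.06), H8-O5 measures 1.07 Å (0.61), O8-H8 measures 1.47 Å (0.24), O8-O3 measures 2.40 Å (0.02).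

The path goes on beyond the point at 100% of that stretch: the energy there is still 25.6 kcal/mol above the minimum at the product end of the path. The step as a whole has a reaction energy that comes to -37.1 kcal/mol between the minima at the two ends of the path, in electronic energy at B3LYP-D3(BJ)/def2-SVP in the gas phase.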